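Which bonds have to be made and broken in `F[C:1]1=[CH:9][CH2:12][CH2:13][CH:10]=[CH:3]1.Cl[C:8]#[CH:7]>>F[c:1]1[cH:9][cH:12][cH:13][cH:10][cH:3]1.Cl[CH:8]=[CH2:7]`?

As drawn, from left to right, this step is a transfer of two hydrogens from a cyclohexadiene to an alkyne, drawn as one step.

Two bonds form, H12-C7 and H13-C8, and two break, H12-C12 and C13-H13. H12 passes from C12 to C7, and H13 passes from C13 to C8.

What are the molecules on the left? The six-membered ring of `F[C:1]1=[CH:9][CH2:12][CH2:13][CH:10]=[CH:3]1` is a cyclohexadiene with fluorine on C1. Its double bonds are C1-C9 and C10-C3, joined through C3-C1. C12 and C13 are bonded to each other, and each carries two hydrogens. The alkyne `[CH:7]#[C:8]Cl` is chloroethyne: C8 bears the chlorine, C7 bears one hydrogen, and C7-C8 is a triple bond.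

What stands on the right? The ring of `F[c:1]1[cH:9][cH:12][cH:13][cH:10][cH:3]1`, fluorobenzene, is a benzene ring. With H12 and H13 gone, C12-C13 gains double-bond character, as do C12-C9, C13-C10 and C3-C1, while C1-C9 and C10-C3 are now bonds of that benzene ring. The other product, `[CH2:7]=[CH:8]Cl`, is chloroethene, in which C7-C8 drops to a double bond.

What sits at the two alkene carbons? C8 bears the chlorine and the former H13, and C7 bears the former H12 and its original hydrogen.

All energies are electronic energies in the gas phase; the two levels differ in how the energy is computed, not in the structures: the geometries are those of B3LYP-D3(BJ)/def2-SVP; reaction energies are differences between the separate, relaxed molecules of the two sides.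

This step's reaction energy is -56.6 kcal/mol at M06-2X/def2-TZVP and -57.4 kcal/mol at ωB97M-V/def2-TZVP; that is a shift of -0.8 kcal/mol.

Among the 46 steps counted for this class, the median shift is -0.8 kcal/mol, with eight of ten between -1.2 kcal/mol and -0.2 kcal/mol; among those counted, this step lies inside that span.

With a further step of this class in hand, take 0.8 kcal/mol off its reaction energy at M06-2X/def2-TZVP to estimate the one at ωB97M-V/def2-TZVP, give or take 0.6 kcal/mol, as far as that span reaches from the median; the margin tells how well the one level can stand in for the other in this class, not how accurate either is; the margin, 0.6 kcal/mol, is more than half of the median's 0.8 kcal/mol: the rule tells which way the reaction energy shifts rather than by how much.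

Worked on this step, -56.6 kcal/mol less 0.8 kcal/mol makes -57.4 kcal/mol: the value at ωB97M-V/def2-TZVP, to the tenth; the rule aside, 0.8 kcal/mol separates the value at M06-2X/def2-TZVP from the value at ωB97M-V/def2-TZVP.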